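Looking at `Fc1ccccc1/[CH:3]=[S+:1]/[O-:8].CS[CH:9]=[CH2:5]>>CS[C@H:9]1[O:8][S:1][C@H:3](c2ccccc2F)[CH2:5]1`, which bonds change in this step, and how far and which way is its barrier corrected?

Two bonds have to be made: C3-C5 forms, and O8-C9 forms. No bond breaks as drawn; C3-S1 drops to a single bond, and C5-C9 drops to a single bond. As drawn, from left to right, this step is a 1,3-dipolar cycloaddition of a sulfine (a thiocarbonyl oxide) to an alkene. This sulfine has two forms, and this step starts from the one with the larger group on carbon across from the oxygen; its barrier and reaction energy count from that form alone.

Let us go through the partners patiently. In the sulfine `[O-:8]/[S+:1]=[CH:3]/c1ccccc1F`, C3 carries one hydrogen and an ortho-fluorophenyl group, and S1 links C3 to O8, with a formal positive charge on S1 and a formal negative charge on O8. In the alkene `[CH2:5]=[CH:9]SC`, C9 carries one hydrogen and a methylthio group, and C5 is a methylene end. The product `CS[C@@H:9]1[CH2:5][C@@H:3](c2ccccc2F)[S:1][O:8]1` is a saturated ring of five atoms that holds both new bonds: C3-C5 links the carbon bearing the fluorophenyl group to the methylene carbon, O8-C9 places oxygen on the carbon bearing the methylthio group, and S1 and O8 carry no formal charge. At the saddle point the reacting atoms form a ring of five atoms, and the methylthio group is exo.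

The two barriers are taken from the separated molecules; one level serves throughout, B3LYP-D3(BJ)/def2-SVP in the gas phase, for geometries and harmonic frequencies too; in this class two molecules meet at the saddle point. The energy that vibrations keep at absolute zero, the zero-point energy, differs between starting point and saddle point: that difference is added to the electronic barrier. This step's barrier: 2.3 kcal/mol in electronic energy, 4.0 kcal/mol with zero-point energy; the correction is +1.7 kcal/mol. In the 491 steps counted for this class the median correction is +1.5 kcal/mol, four in five from +1.3 kcal/mol to +1.8 kcal/mol; this step's correction lies inside that range. The rule to carry over: electronic barrier plus 1.5 kcal/mol gives the barrier with zero-point energy, within 0.3 kcal/mol for at least four in five counted steps. Here: 3.8 kcal/mol by the sum, 4.0 kcal/mol by the calculation: 0.2 kcal/mol apart, inside the margin. A basis as small as def2-SVP describes oxidised sulfur poorly. On the same geometries the more reliable ωB97M-V/def2-TZVP gives this step an electronic barrier of 12.7 kcal/mol.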